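Student: How high is the barrier when `[CH2:1]=[NH+:4]/[CH:3]=C/[O-]` and `NC=O` join to give `NC(=O)CNCC=O`, and what does the transition state look like?

Tutor: Let us begin as someone would who sees only the drawings. The forecaster thought at once of an insertion into the formyl carbon-hydrogen bond of the amide. The forecaster reasoned that C3 would be the nucleophilic end of the charged partner and that C1 would be its electrophilic end. It reasoned that the formyl hydrogen should be hard to remove as a hydride, because the amino group was thought to feed electron density into the carbonyl group, but this argument is mistaken: such donation favours the loss of a hydride. The forecaster argued that the methylene end should pull only weakly once the oxygen shares its charge. The forecaster also judged that a neutral product should lie below the charge-separated reactants, and that this should push the transition state toward the reactant side. Against that, it reasoned that a hydrogen handed from carbon to carbon would sit roughly between its two carbons, with the old bond stretched and the new one still long. The forecaster concluded that the transition state would be central overall. For the height, the forecaster argued that two sigma bonds would have to reorganise at once, so that the climb should be costly even with a favourable reaction energy.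

Before any number, read the drawings yourself. Here is the labelled reaction: `[O-]/C=[CH:3]/[NH+:4]=[CH2:1].N[CH:6]=O>>N[C:6](=O)[CH2:1][NH:4][CH2:3]C=O`. C1-C6 forms. C3-H6 forms. C6-H6 breaks. The product side is one molecule. At the transition state the reacting atoms form a ring of five atoms.

The RGD1 data set reports no path followed from this saddle point at a DFT level; it assigned the saddle point to this reaction with a trained classifier. The saddle point and the energies are the set's: electronic energies at B3LYP-D3/TZVP in the gas phase, each side as the set optimised it, each molecule on its own. Ours, at B3LYP-D3(BJ)/def2-SVP on the set's geometries, are the bond orders (Wiberg, IAO basis) and the IAO charges.

Take the hydrogen between its two carbons as the opening question. On the side of the amide carbon, the optimised saddle point has a C6-H6 distance of 1.32 Å at the transition state. The forecast of 1.28 Å for C6-H6 came out 0.04 Å too short, which counts as a hit. Toward the other carbon, the same structure shows a C3-H6 distance of 1.54 Å. On this distance, the forecast of 1.50 Å for C3-H6 came out 0.04 Å too short, which counts as a hit. The two carbons that are to be joined stand at a C1-C6 distance of 2.06 Å.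

Next, ask how far each bond has changed. By the bond orders, C1-C6 has made 45% of its change in bond order. For the two bonds to hydrogen, C3-H6 has made 38% of its change in bond order, and C6-H6 has made 40% of its change in bond order. Across the set, on average the three forming and breaking bonds stand at 41% of their change in bond order. As to the look of the saddle point, the blind forecast that the transition state would be central holds: the transition state is central.

Now the energies. For the step as a whole the calculation gives a reaction energy of -36.3 kcal/mol. The way back meets a reverse barrier of 66.3 kcal/mol above the product. The forward climb, which you asked about, comes out as a barrier of 30.0 kcal/mol above the separate reactants. Regarding that height, the blind forecast of 27.0 kcal/mol for the barrier came out 3.0 kcal/mol too low.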